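In the step `FC(F)[C:3]#[N+:9][S-:7].C/[N:4]=[CH:6]/CC(F)(F)F>>C[N:4]1[C:3](C(F)F)=[N:9][S:7][C@@H:6]1CC(F)(F)F`, the bonds to be made are C3-N4 and S7-C6. As drawn, from left to right, this step is a 1,3-dipolar cycloaddition of a nitrile sulfide to an imine. The nitrile sulfide is a chain of three atoms, C3, N9 and S7, with C3 triply bonded to N9, a formal positive charge on N9 and a formal negative charge on S7. C3 carries a difluoromethyl group. The imine has N4 doubly bonded to C6; N4 bears a methyl group, and C6 bears one hydrogen and a methylene group that ends in a trifluoromethyl group. The new bonds join the two ends of the nitrile sulfide to the two atoms of the imine double bond, C3 to N4 and S7 to C6. The product is a neutral five-membered ring of one sulfur, two nitrogen and two carbon atoms. No pair of atoms is parted outright: N4-C6 drops to a single bond, and C3-N9 is drawn triple in the nitrile sulfide and double in the product. In the product, C6 carries four different substituents, S7, N4, hydrogen and the trifluoroethyl chain, and it is drawn as a stereocentre of one configuration. One set of geometries, optimised at B3LYP-D3(BJ)/def2-SVP, serves both levels; the energies are electronic, in the gas phase; a reaction energy is the difference between the separate, relaxed molecules of the two sides. At B3LYP-D3(BJ)/def2-SVP this step's reaction energy is -49.8 kcal/mol; at B3LYP-D3(BJ)/def2-TZVP it is -44.1 kcal/mol: the reaction energy shifts by +5.7 kcal/mol. For this class (69 counted steps), the same change of level shifts the reaction energy by +5.1 kcal/mol in the median, by +3.6 kcal/mol to +6.6 kcal/mol in eight of ten; this step is among those counted and lies inside that span. As to a further step of the class, the reaction energy at B3LYP-D3(BJ)/def2-TZVP is estimated as the one at B3LYP-D3(BJ)/def2-SVP plus 5.1 kcal/mol, with a margin of 1.5 kcal/mol (how far the span above reaches from its median); it is the shift's spread that the margin measures: how near either level comes to the true value is another matter. This step by the rule: -49.8 kcal/mol plus 5.1 kcal/mol comes to -44.7 kcal/mol, against -44.1 kcal/mol at B3LYP-D3(BJ)/def2-TZVP; the difference, 0.6 kcal/mol, is inside the margin. This step's reaction energy is better taken from ωB97M-V/def2-TZVP, which on the same geometries gives -55.2 kcal/mol.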